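Which end of one molecule goes for which end of the other: that would be a forecaster's first thought on seeing these structures. You have the same drawing in front of you: `C[C:3](=[CH2:1])[CH:9]=[O:7].CN(C)[CH:2]=[CH2:8]>>CN(C)[C@@H:2]1[O:7][CH:9]=[C:3](C)[CH2:1][CH2:8]1`. As drawn, from left to right, this step is a hetero-Diels-Alder reaction of a heterodiene with an alkene. Partner A is `[CH2:1]=[C:3](C)[CH:9]=[O:7]`, which bears C1, C3, O7 and C9, and partner B is `[CH2:8]=[CH:2]N(C)C`, which bears C2 and C8.

Read the drawing with me. In partner A a double bond joins C1 and C3, another joins C9 and O7, and C3 carries a methyl group. In partner B a double bond joins C2 and C8, and C2 carries the dimethylamino group. What has to change? C1-C8 forms and O7-C2 forms, and these two close a ring. Count its atoms yourself: C1, C3, C9, O7, C2 and C8, six in all. Inside that ring C1-C3 drops to a single bond, C9-O7 drops to a single bond and C8-C2 drops to a single bond, while C3-C9 rises to a double bond.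

How would you go on from the drawing alone? The forecaster reasoned that the nitrogen lone pair of partner B would push density onto C8. It reasoned that C2 would be left as the site best able to carry positive charge. The forecaster expected C1 to be the electrophilic end of partner A. C8 should therefore pair with C1, and O7 should close onto C2. The forecaster argued that this mismatch of the two ends would put the carbon-carbon bond well along at the transition state. It expected the oxygen-carbon bond to be hardly begun there. A transition state of that look should lie early on the way to the product. The forecaster thought that the strong pairing of the two partners would lower the barrier. It argued that the gas phase would bring no penalty from desolvation.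

Now open the calculation, and begin with geometry. Start from the finished ring, which has C1-C8 measuring 1.54 Å at the product end of the path and O7-C2 measuring 1.45 Å. Step back to the transition state, and the optimised structure has C1-C8 measuring 1.99 Å at the transition state. The forecast of 2.10 Å for C1-C8 came out 0.11 Å too long, which counts as a hit. At the oxygen end of the ring you find O7-C2 measuring 2.62 Å. The forecast of 2.80 Å for O7-C2 came out 0.18 Å too long.

How far have the bonds come at that point? The bond orders are of Wiberg's kind, in the IAO basis and the charges are IAO charges, at B3LYP-D3(BJ)/def2-SVP. In those terms the structure carries a bond order of 0.51 for C1-C8 at the transition state and a bond order of 0.10 for O7-C2. The framework of the two molecules shows a bond order of 1.35 for C1-C3, a bond order of 1.58 for C9-O7 and a bond order of 1.37 for C8-C2. Across the middle of partner A stands a bond order of 1.30 for C3-C9. C1-C8 stands at 50% of its change in bond order, and O7-C2 stands at 12% of its change in bond order. The two forming bonds have made 31% of their change in bond order on average, and the structure has a synchronicity of 0.38 at the transition state. The blind forecast that the transition state would be early holds: the saddle point is early.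

What about electrons crossing between the two partners? Look at the orbitals on offer: the HOMO of partner B at -5.3 eV at B3LYP-D3(BJ)/def2-SVP and the LUMO of partner A at -1.8 eV at B3LYP-D3(BJ)/def2-SVP. The gap from the HOMO of partner B to the LUMO of partner A at B3LYP-D3(BJ)/def2-SVP, 3.4 eV, is smaller than the gap from the HOMO of partner A to the LUMO of partner B at B3LYP-D3(BJ)/def2-SVP, 8.2 eV. Partner B has given up 0.35 e of charge at the transition state. Follow that charge atom by atom. O7 goes from a charge of -0.40 e on O7 at the reactant end of the path to a charge of -0.53 e on O7 at the transition state. C8 goes from a charge of -0.43 e on C8 at the reactant end of the path to a charge of -0.34 e on C8 at the transition state.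

And what does all this cost? The level is ωB97M-V/def2-TZVP//B3LYP-D3(BJ)/def2-SVP in the gas phase, the energies are given in free energy (harmonic, 1 atm) and a barrier is counted from the complex of the two partners, unless something else is named. The transition state computed for this step is the exo one. Begin with what each molecule pays for taking on its shape at the saddle point: the electronic distortion energy of partner B at B3LYP-D3(BJ)/def2-SVP in the gas phase, 7.0 kcal/mol, is smaller than that of partner A, 18.8 kcal/mol. Against that stands an electronic interaction energy of -15.5 kcal/mol between the two distorted partners at the transition state at B3LYP-D3(BJ)/def2-SVP in the gas phase. And the step as a whole? It comes with a reaction energy that comes to -14.6 kcal/mol in free energy (harmonic, 1 atm) between the minima at the two ends of the path at ωB97M-V/def2-TZVP//B3LYP-D3(BJ)/def2-SVP in the gas phase.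

That leaves the climb from the complex itself, taken method by method.
With the saddle point and the minima on both sides kept as optimised at B3LYP-D3(BJ)/def2-SVP, the barrier in free energy (harmonic, 1 atm) above the complex of the two partners in the gas phase comes to 17.5 kcal/mol at B3LYP-D3(BJ)/def2-SVP, 20.7 kcal/mol at M06-2X/6-311+G(d,p), 21.5 kcal/mol at M06-2X/def2-TZVP, 16.4 kcal/mol at PBE0-D3(BJ)/def2-TZVP and 23.1 kcal/mol at ωB97M-V/def2-TZVP. The blind forecast of 15.0 kcal/mol for the barrier in free energy (harmonic, 1 atm) above the complex of the two partners at ωB97M-V/def2-TZVP//B3LYP-D3(BJ)/def2-SVP in the gas phase came out 8.1 kcal/mol too low.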